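How high is the barrier when one aromatic ring swings past another about the single bond between them? The geometries and energies come from the neural network potential OrbMol v2. We start at the board with `c1cc(ccc1C(=O)c1[cH:3][c:4](-[c:7]2[n:6]c([nH]c([n:8]2[CH3:2])=O)=O)[c:1]2n1cccc2)Br`, case A. Its moving part is C7-C4, a bond from a six-membered ring holding three nitrogens and two carbonyl groups to the five-membered half of a fused bicycle, one of whose shared atoms is a nitrogen and which carries a para-bromobenzoyl group on its far side. Of the four atoms beside the axis of case A, N6 is bare, N8 bears a methyl group, C3 bears a hydrogen and C1 belongs to a fused ring. We rock the six-membered ring about the bond with a finger on the drawing. Going through the plane brings N8 of case A past C3 and N6 past C1. At the transition state the angle between the two ring planes of case A comes to 1°; it is about 30° before the turn and about 30° after the turn. At the transition state, where N8 of case A meets C3, H2···H3 is down to 2.08 Å.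

Next on the board is `c1ccc(Oc2ccc(cc2)[C@H]2S[C@@H](C)C(=O)[NH:12][c:15]3c2c([n:9][n:10]3-[c:13]2[cH:14]ccc[c:11]2C)CC)cc1`, case B. Here the moving part is N10-C13, a bond from a benzene ring to a five-membered ring with two adjacent nitrogens. That ring carries an ethyl group and is fused to a seven-membered ring that contains a sulfur and an amide and carries a phenoxyphenyl group. Next to the axis of case B, C15 belongs to a fused ring, N9 is bare, C11 bears a methyl group and C14 bears a hydrogen. We swing the benzene ring about the bond and follow its edges. At the saddle point C15 of case B faces C14 and N9 faces C11. Before the turn the twist of one ring against the other of case B is about 65°, at the saddle point 3°, after the turn about 60°. On the edge where C15 of case B faces C14, the closest contact at the saddle point is H12···H14 at 2.06 Å.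

Last comes `n1[n:17]([c:18]([c:19]2[n:20]c(cc(N(CCC)CCC)c12)C)-[c:24]1[c:22](Cl)cc(Cl)c[cH:21]1)C`, case C. The moving part is C18-C24, a bond from a benzene ring with two chlorines to the five-membered ring of a fused bicycle. The six-membered half of that bicycle contains one nitrogen and carries a methyl group and a dipropylamino group. Of the four atoms beside the axis of case C, N17 bears a methyl group, C19 belongs to a fused ring, C21 bears a hydrogen and C22 bears a chlorine. Again the benzene ring goes round, and we watch both of its edges. At the transition state C19 of case C faces C21 and N17 faces C22. Before the turn the angle between the two ring planes of case C is about 60°, at the transition state 0°, after the turn about 60°. Where C19 of case C passes C21, the nearest approach is N20···H21 at 1.92 Å.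

In each the step is a biaryl-type turn through the plane. How do the three barriers rank? We hold the drawings side by side and look at what stands at the edges of each axis before we read any energy. The potential imitates ωB97M-V/def2-TZVPD. We now take up the energies on one common scale. Numbers mean gas-phase electronic energy, counted from the starting minimum. We write down a 2.0 kcal/mol barrier for case A and a climb of 7.7 kcal/mol to the saddle point for case B. Beside them goes a barrier of 15.7 kcal/mol for case C. One starting conformer of each molecule was followed. We then look at where each turn ends. The end of case A lies at 0.5 kcal/mol against the start, which counts as level. The end of case B lies at 0.3 kcal/mol against the start, which counts as level. The end of case C lies at 0.0 kcal/mol against the start, which counts as level. A single way over the top was found in each molecule, and others may exist. We now line up the three on the board. Ranked by rising barrier: case A, case B, case C. We write one note under that line. These are different molecules, so a gap in barrier need not come from the axis alone.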